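Two bonds to deal with in `c1cc([C@@H:2]([O:8][CH:6]=[CH2:7])[CH:9]=[CH2:1])co1>>c1cc(/[CH:2]=[CH:9]/[CH2:1][CH2:7][CH:6]=[O:8])co1`: C7-C1 forms and O8-C2 breaks. The reactant is `C=CO[C@@H](C=C)c1ccoc1` and the product is `O=CCC/C=C/c1ccoc1`. The step drawn here, read from left to right, is a Claisen-type [3,3]-sigmatropic rearrangement of an allyl vinyl or allyl aryl ether, sulfide or amine.

Now the reactant, atom by atom. C2 is the stereocentre, drawn with a defined configuration, and it carries four things: one hydrogen, the furan ring, O8 and C9. O8 links C2 to C6, and C6 is double-bonded to C7, the methylene end of the vinyl ether part. C9 is double-bonded to C1, the other methylene end, and C2, C9 and C1 make up the allyl part. Read along the chain, the six reacting atoms run C7, C6, O8, C2, C9, C1. The two ends of that chain, C7 and C1, are the atoms that meet.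

Note to self: the two bonds above are only part of the bookkeeping, and four more bonds change order. C6-O8 rises to a double bond. C7-C6 drops to a single bond. C2-C9 rises to a double bond. C9-C1 drops to a single bond.

The product is an open-chain aldehyde with no stereocentre. C6 is the aldehyde carbon, holding O8 and one hydrogen. C7 and C1 are now two adjacent methylene groups, joined by the new bond. C9 and C2 carry the new alkene, drawn trans, and C2 keeps the furan ring.

What sits on the reacting atoms? C2 is the one with a group beyond hydrogen, and that group is the furan ring. C7 and C1 carry two hydrogens each, C6 and C9 one hydrogen each, and O8 has just its two bonds to carbon. The furan is a five-membered ring of four carbons and one oxygen. Its point of attachment is the ring carbon separated from the ring oxygen by one further ring carbon. None of the furan's ring bonds changes in this step.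

At the saddle point, C7, C6, O8, C2, C9 and C1 form a ring of six atoms, in a boat shape.

How far a bond has come means the share that it has made of its change in Wiberg bond order between the path's two ends; energies are electronic, at B3LYP-D3(BJ)/def2-SVP, in the gas phase, counted from the minimum at the reactant end of the path. The step has a barrier of 24.8 kcal/mol and a reaction energy of -22.9 kcal/mol. The saddle point has C7-C1 at 2.61 Å (bond order 0.21) and O8-C2 at 2.03 Å (bond order 0.34). On the mean the two forming and breaking bonds have come 42% of their way at the saddle point; the 2,117 steps of its class computed alike show a median of 44%, eight of ten between 37% and 54%: this step lies inside that span. Halved at the median of their reaction energies, -16.3 kcal/mol, these steps show a median of 41% at the saddle points of the more downhill half and of 46% in the other half: in this class the bonds have come less far at the saddle points of the more downhill steps; this step is of the more downhill half. Three classes, computed alike and ordered by their median reaction energies, each with that median and, behind it, the median of how far the bonds have come at its saddle points: 78 steps of the kind a Diels-Alder reaction with an alkyne as the dienophile: -54.9 kcal/mol, 29%; this step's own class, 2,117 steps: -16.3 kcal/mol, 44%; 333 steps of the kind a cheletropic loss of carbon monoxide from a cyclic ketone to a diene: +28.4 kcal/mol, 58%. Within 10 points of the median of this step's class: there lie eight of ten or more of its steps, and so much a next step of the class has to allow for; less far the more downhill that next step is. B3LYP-D3(BJ)/def2-SVP puts this step's barrier too low: on the same geometries ωB97M-V/def2-TZVP gives 32.8 kcal/mol.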